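`COC(=O)[N-:2]/[N+:9](C)=[N:4]/C.c1coc([C:3]#[CH:1])c1>>COC(=O)[N:2]1[N:9](C)[N:4](C)[C:3](c2ccco2)=[CH:1]1`

`COC(=O)[N-:2]/[N+:9](C)=[N:4]/C.COC[C:3]#[CH:1]>>COC[C:3]1=[CH:1][N:2](C(=O)OC)[N:9](C)[N:4]1C`

As drawn, from left to right, either reaction is a 1,3-dipolar cycloaddition of an azimine to an alkyne.

The 2-furyl member and the methoxymethyl member share one azimine, a chain of three nitrogen atoms. N2, at one end, carries a methoxycarbonyl group and a formal negative charge. N9, in the middle, carries a methyl group and a formal positive charge. N4, at the other end, carries a methyl group and is drawn with a double bond to N9. The partner in each reaction is a terminal alkyne: C1 bears a hydrogen atom, and C3 bears the group that varies. In both members two bonds form, N4-C3 and N2-C1, and no bond is drawn as breaking outright. N4-N9 drops to a single bond, and the triple bond C3-C1 becomes a double bond. In the 2-furyl member, C3 is attached to a furan ring, a ring of five atoms with one oxygen, through the ring carbon next to that oxygen. In the methoxymethyl member, C3 is attached to a methylene carbon that carries a methoxy group. This group is the one change between the members, and it sits directly on C3, an atom that gains a bond to N4. Each product is a neutral five-membered ring of N2, N9, N4, C3 and C1, with the varied group on C3 and the hydrogen atom on C1.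

Both members' barriers are counted from the separated molecules; every barrier below is an electronic energy in the gas phase; no lower barrier is named where the two lie within 1.0 kcal/mol; each structure is the one optimised at B3LYP-D3(BJ)/def2-SVP, whatever the level of its energy.

At B3LYP-D3(BJ)/def2-SVP, the 2-furyl member has a barrier of 4.5 kcal/mol and the methoxymethyl member one of 5.7 kcal/mol, a gap of 1.2 kcal/mol with the 2-furyl member as the lower.

The barriers at ωB97M-V/def2-TZVP are 10.1 kcal/mol for the 2-furyl member and 10.9 kcal/mol for the methoxymethyl member, a gap of 0.8 kcal/mol: too close to call.

Between B3LYP-D3(BJ)/def2-SVP and ωB97M-V/def2-TZVP the two barriers move by +5.6 kcal/mol (the 2-furyl member) and +5.2 kcal/mol (the methoxymethyl member); the gap, the methoxymethyl member's barrier less the 2-furyl member's, goes from +1.2 kcal/mol to +0.8 kcal/mol: a move of 0.4 kcal/mol.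

Taking the counted pairs of the class together, 354 pairs of 297 reactions, barriers move by 6.0 kcal/mol in the median, gaps by 0.5 kcal/mol, each taken without its sign; in eight of ten pairs the gap moves by 1.6 kcal/mol at most; taken over the 213 pairs whose gap is called at B3LYP-D3(BJ)/def2-SVP: the same order at ωB97M-V/def2-TZVP in 187, the other order in 1, too close to call in 25; the class's count takes in this pair too.

As for a further pair of this class, the gap at ωB97M-V/def2-TZVP is estimated as the gap at B3LYP-D3(BJ)/def2-SVP, plus or minus 1.6 kcal/mol in eight cases of ten; against a gap's 0.5 kcal/mol, a barrier's own median move is 6.0 kcal/mol: twice as much or more; the 1.6 kcal/mol comes from the spread of the gaps' moves and says nothing of the error of either level.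

Worked on this pair: a move of 0.4 kcal/mol, within the allowance of 1.6 kcal/mol; the order of the two is called at B3LYP-D3(BJ)/def2-SVP and too close to call at ωB97M-V/def2-TZVP.

How often such an estimate holds was counted on some computed cases of the class; for further cases it may hold less often.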